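Look at `C[O:4][C:7](C)(C)[CH:9](O)[N:6]=O` with me and start with the groups. C7 carries two methyl groups and the methoxy oxygen O4. Its neighbour C9 carries a hydroxyl group, one hydrogen and the nitroso nitrogen N6. The products are `C[C:7](C)=[CH:9]O` and `C[O:4][N:6]=O`. What must happen to get there? C7-O4 breaks, C9-N6 breaks, O4-N6 forms, and C7-C9 rises to a double bond. The reacting atoms O4, C7, C9 and N6 form a ring of four atoms at the transition state.

What would you expect from the drawing alone? A forecaster who saw only the structures reasoned as follows. The forecaster thought that the two methyl groups on C7 would stabilise a developing positive charge there, so that C7-O4 could begin to stretch soon. It reasoned that the lone pairs of O4 would find the nitroso nitrogen close by, and that N6 should accept them readily. The forecaster argued that the electrons of C9-N6 would be needed to close the new double bond, so that O4-N6 should change before C9-N6. From this unequal timing the forecaster inferred that the path would run in two stages through its single transition state, the migration of the methoxy group and then the scission at nitrogen. The forecaster judged that a four-atom ring with charge separation would be demanding, so the barrier was expected to be high. The transition state was expected to be central.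

Now walk the path from the reactant end. Two conventions come before any number. On the energies: what follows is electronic energy at B3LYP-D3(BJ)/def2-SVP in the gas phase wherever nothing else is named, with each barrier counted from the minimum at the reactant end of the path. On the bonds: by bond order is meant the Wiberg bond order in the IAO basis.

Where do the three bonds of the ring stand on the way up? Keep your eye on the two bonds at O4 and on the bond between C9 and N6: at 26% of the stretch of the path in which the bonds change the electronic energy at B3LYP-D3(BJ)/def2-SVP in the gas phase is 30.9 kcal/mol above the minimum at the reactant end of the path, with O4-N6 at 2.02 Å (bond order 0.25), C9-N6 at 1.72 Å (0.77), C7-O4 at 1.77 Å (0.68).

How high is the top? The path's own summit gives a barrier in electronic energy above the minimum at the reactant end of the path at B3LYP-D3(BJ)/def2-SVP in the gas phase that comes to 45.7 kcal/mol. A single-point energy on the same geometries yields a barrier in electronic energy above the minimum at the reactant end of the path at ωB97M-V/def2-TZVP//B3LYP-D3(BJ)/def2-SVP in the gas phase that comes to 58.3 kcal/mol. As for the height, the blind forecast of 44.0 kcal/mol for the barrier in electronic energy above the minimum at the reactant end of the path at B3LYP-D3(BJ)/def2-SVP in the gas phase lies 1.7 kcal/mol under the calculated value and counts as a hit.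

And where on the path is that summit? In the calculation, the transition state lies at 52% of the stretch of the path in which the bonds change. The blind forecast that the transition state would be central holds: judged by how far the bond changes have come, the transition state is central.

Which of the bonds is furthest at that place? You can say this for the bond between C7 and the methoxy oxygen: at the transition state, C7-O4 is further along than O4-N6, and at the transition state, C7-O4 is further along than C9-N6.

Next, follow each bond to the midpoint of its own change. For the bond at the quaternary carbon, C7-O4 reaches half of its change at 39% of the stretch of the path in which the bonds change. For the two bonds at nitrogen, C9-N6 reaches half of its change at 49% of that stretch, and O4-N6 reaches half of its change at 54% of that stretch. On the sequence at nitrogen: the blind forecast that O4-N6 would change before C9-N6 along the path stays open: the calculation does not settle it.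

Does the path divide into parts? Regarding its shape, the forecast that the path would run in two stages does not hold: the path runs in one stage.

Finally, go to the product end and look at how the two fragments stand apart: at 99% of the stretch of the path in which the bonds change the electronic energy at B3LYP-D3(BJ)/def2-SVP in the gas phase is 27.5 kcal/mol above the minimum at the reactant end of the path, with O4-N6 at 1.46 Å (bond order 0.95), C9-N6 at 2.49 Å (0.07), C7-O4 at 2.75 Å (0.00).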